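`[CH:1]#[N+:3][O-:5].CC(C)(C)C(=O)[CH:9]=[CH2:7]>>CC(C)(C)C(=O)[C@H:9]1[O:5][N:3]=[CH:1][CH2:7]1`

`Br[C:1]#[N+:3][O-:5].CC(C)(C)C(=O)[CH:9]=[CH2:7]>>CC(C)(C)C(=O)[C@@H:9]1[O:5][N:3]=[C:1](Br)[CH2:7]1`

The two reactions drawn here belong to one class: read from left to right, each is a 1,3-dipolar cycloaddition of a nitrile oxide to an alkene.

The single change between the two structures stands on C1: the hydrogen member has a hydrogen atom there, the bromo member a bromine atom. C1 is the carbon end of the nitrile oxide, a three-atom chain in which C1 is triply bonded to a positively charged N3 and N3 is singly bonded to a negatively charged O5. The partner is the same molecule in both members: a vinyl ketone whose terminal methylene carbon C7 is doubly bonded to C9, with C9 carrying a carbonyl group that bears a tert-butyl group. In each reaction two bonds form, C1-C7 and O5-C9, and each joins an end of the nitrile oxide to an end of the alkene. As drawn, C1-N3 drops to a double bond and C7-C9 drops to a single bond. The changed group sits directly on an atom that gains a bond, C1. The products are isoxazolines, rings of five atoms in the sequence C1, N3, O5, C9, C7. In each product the hydrogen or bromine atom remains on C1, now doubly bonded to N3, and the carbonyl group remains on C9.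

No structure is optimised anew for either level: the geometries are those of B3LYP-D3(BJ)/def2-SVP; both members' barriers are counted from the separated molecules; no lower barrier is named where the two lie within 1.0 kcal/mol; every barrier below is an electronic energy in the gas phase. The barriers at M06-2X/def2-TZVP are 11.9 kcal/mol for the hydrogen member and 9.3 kcal/mol for the bromo member; the gap is 2.6 kcal/mol, and the lower barrier is the bromo member's. The hydrogen member comes to a barrier of 10.1 kcal/mol at ωB97M-V/def2-TZVP, the bromo member to one of 6.6 kcal/mol, a gap of 3.5 kcal/mol with the bromo member as the lower. From M06-2X/def2-TZVP to ωB97M-V/def2-TZVP the hydrogen member's barrier moves by -1.8 kcal/mol and the bromo member's by -2.7 kcal/mol: the gap (the bromo member's barrier less the hydrogen member's) goes from -2.6 kcal/mol to -3.5 kcal/mol and so moves by 0.9 kcal/mol. With 865 pairs of 961 reactions of this class counted, the same change of level moves a barrier by 3.1 kcal/mol in the median and a pair's gap by 0.2 kcal/mol, sizes without sign; eight of ten gaps move by 0.6 kcal/mol or less; the order that is called at M06-2X/def2-TZVP, in 479 pairs, stands at ωB97M-V/def2-TZVP in 462, is turned round in none and is too close to call in 17; this pair is among those counted. If a further pair of this class is in question, the gap at M06-2X/def2-TZVP carries over to ωB97M-V/def2-TZVP as it is, within 0.6 kcal/mol in eight cases of ten; the barriers themselves move at least twice as far: 3.1 kcal/mol in the median against 0.2 kcal/mol; these numbers are on the change of level alone, not on how true either level is. For this pair the gap's move is 0.9 kcal/mol: beyond the 0.6 kcal/mol that covers eight cases of ten; the bromo member has the lower barrier at M06-2X/def2-TZVP and at ωB97M-V/def2-TZVP alike: the order holds.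

How often such an estimate holds was counted on some computed cases of the class; for further cases it may hold less often.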